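`N#Cc1cccc([C:4]#[N+:9][O-:3])c1.CO[C:8]#[C:6]C`

Five atoms make up the ring in which the bonds change: C4, N9 and O3 in one molecule, C6 and C8 in the other. Trust none of that until it has been checked against the drawing: `N#Cc1cccc([C:4]#[N+:9][O-:3])c1.CO[C:8]#[C:6]C>>CO[c:8]1[o:3][n:9][c:4](-c2cccc(C#N)c2)[c:6]1C`. The step drawn here, read from left to right, is a 1,3-dipolar cycloaddition of a nitrile oxide to an alkyne.

So check the atoms one by one. In `N#Cc1cccc([C:4]#[N+:9][O-:3])c1`, C4 carries the benzene ring with its cyano group and is joined by a triple bond to N9, which bears the positive formal charge; N9 is bonded to O3, which bears the negative one. The cyano group carries no label on its atoms. In `CO[C:8]#[C:6]C`, C6 and C8 share a triple bond; C8 carries the methoxy group and C6 the methyl group. The labels on the right of the drawing are plain enough: C4-C6 forms and O3-C8 forms, two new bonds. C4-N9 and C6-C8 are drawn as triple bonds on the left; on the right they and N9-O3 are ring bonds.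

The drawing stops there. It gives neither the place of the transition state nor the sequence of the two new bonds, and neither is to be taken on trust. For all that comes, what follows is electronic energy at B3LYP-D3(BJ)/def2-SVP in the gas phase, with each barrier counted from the complex of the two partners, wherever nothing else is named. The charges are IAO charges and the bond orders are of Wiberg's kind, in the IAO basis.

Where, then, does the transition state lie? The transition state lies at 18% of the stretch of the path in which the bonds change. Which distances do C4-C6 and O3-C8 show there? The point at 18% of the stretch of the path in which the bonds change has an electronic energy at B3LYP-D3(BJ)/def2-SVP in the gas phase of 18.7 kcal/mol above the complex of the two partners, with 2.20 Å for C4-C6 (bond order 0.27), 2.59 Å for O3-C8 (0.14). And how much of their change in bond order have C4-C6 and O3-C8 made by then? The two forming bonds have made 17% of their change in bond order at the transition state, on average: by that measure (under 40% early, over 60% late) it is early; where it lies on the way, in per cent of the stretch, is another measure.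

How high is the barrier, then? The calculation gives a barrier of 18.7 kcal/mol at B3LYP-D3(BJ)/def2-SVP in the gas phase, in electronic energy, above the complex of the two partners. Beside it stands a barrier of 21.6 kcal/mol at ωB97M-V/def2-TZVP//B3LYP-D3(BJ)/def2-SVP in the gas phase, in electronic energy, above the complex of the two partners.

The sequence comes next, and a sceptic wants it spelled out. Does C4-C6 change in step with O3-C8, or does one run ahead? Along the path C4-C6 changes before O3-C8. At what place on the stretch does each bond reach its midpoint? C4-C6 reaches half of its change at 36% of the stretch of the path in which the bonds change, and O3-C8 reaches half of its change at 63% of that stretch. The path runs in one stage.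

What do C4-C6 and O3-C8 show on the far side of the barrier? The point at 76% of the stretch of the path in which the bonds change has an electronic energy at B3LYP-D3(BJ)/def2-SVP in the gas phase of 37.0 kcal/mol below the complex of the two partners, with 1.51 Å for C4-C6 (bond order 1.07), 1.83 Å for O3-C8 (0.72). The path goes on beyond the point at 76% of that stretch: the energy there is still 44.5 kcal/mol above the minimum at the product end of the path. The step has a -81.5 kcal/mol reaction energy at B3LYP-D3(BJ)/def2-SVP in the gas phase, in electronic energy, between the minima at the two ends of the path.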